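`CO[C-:3]([CH:8]=[CH2:4])[N+:2]#[C:6]C>>CO[C:3]1=[CH:8][CH2:4][C:6](C)=[N:2]1`

`C[C:6]#[N+:2][C-:3](c1cccnc1)[CH:8]=[CH2:4]>>C[C:6]1=[N:2][C:3](c2cccnc2)=[CH:8][CH2:4]1`

The two reactions drawn here belong to one class: read from left to right, each is a 1,5-electrocyclisation of a C-vinyl nitrile ylide.

Both the methoxy member and the 3-pyridyl member share one skeleton: a methyl group on C6, the chain C6, N2, C3, and a vinyl group on C3 made up of C8 and the terminal methylene carbon C4. In each open-chain reactant, N2 carries a formal plus charge, C3 carries a formal minus charge, and N2 is triple-bonded to C6. The ring closes between the two ends of this chain: the new bond C6-C4 forms, and no bond breaks as drawn. In the same step C3-C8 rises to a double bond, C8-C4 drops to a single bond, and the triple bond between C6 and N2 is drawn as a double bond in the product. One group is changed, and it sits on C3: in the methoxy member an oxygen links a methyl group to C3, and in the 3-pyridyl member a pyridine ring is joined to C3 through its carbon at the three position. C3 forms no new bond itself; it stands two bonds from C6 and two bonds from C4. Each product is a neutral five-membered ring of C3, C8, C4, C6 and N2, with the methyl group on C6 and the changed group on C3.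

A barrier means, for both members, the height above the reactant at its lowest located minimum; both kinds of energy rest on the geometries computed at B3LYP-D3(BJ)/def2-SVP, and the harmonic frequencies are computed there too; all barriers here come from one level, B3LYP-D3(BJ)/def2-SVP, in the gas phase; a gap is called only where it is larger than 1.0 kcal/mol; the free energies are for 298.15 K, each molecule taken as an ideal gas at 1 atm.

In electronic energy the calculation gives 10.1 kcal/mol for the methoxy member and 11.5 kcal/mol for the 3-pyridyl member; the methoxy member's is the lower by 1.4 kcal/mol.

The methoxy member's barrier stands at 11.1 kcal/mol and the 3-pyridyl member's at 12.2 kcal/mol in free energy; the gap is 1.1 kcal/mol, and the lower barrier is the methoxy member's.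

Going from electronic energy to free energy, the barrier of the methoxy member moves by +1.0 kcal/mol, that of the 3-pyridyl member by +0.7 kcal/mol: the gap (the 3-pyridyl member's barrier less the methoxy member's) goes from +1.4 kcal/mol to +1.1 kcal/mol and so moves by 0.3 kcal/mol.

Over 117 counted pairs, made of 104 reactions of this class, the median size of a barrier's move is 0.8 kcal/mol, that of a gap's move 0.4 kcal/mol; 1.2 kcal/mol or less is the move of eight gaps in ten; 58 of the pairs have a gap that is called in electronic energy: in free energy the order is kept in 43 of these, turned round in 1 and too close to call in 14; this pair is among those counted.

With a further pair of the class in view, carry the gap over from electronic energy to free energy unchanged and allow 1.2 kcal/mol, which covers eight cases of ten; the barriers themselves move at least twice as far: 0.8 kcal/mol in the median against 0.4 kcal/mol; the 1.2 kcal/mol comes from the spread of the gaps' moves and says nothing of the error of the harmonic treatment.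

This pair's own move of the gap, 0.3 kcal/mol, lies within the 1.2 kcal/mol that covers eight cases of ten; and the order stands: the lower barrier is the methoxy member's in electronic energy and in free energy.

How often such an estimate holds was counted on some computed cases of the class; for further cases it may hold less often.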